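`CO[C:9](=[CH2:8])[O:7][CH2:2]/[CH:6]=[CH:5]/c1ccc([N+](=O)[O-])cc1`

A: Start with the left side. C8 is a methylene end doubly bonded to C9, and C9 also carries a methoxy group and O7. C2 is a methylene between O7 and C6. C6 is doubly bonded to C5, and C5 bears an aryl ring with a nitro group on it.

B: Write the step out.

A: As drawn, it runs `CO[C:9](=[CH2:8])[O:7][CH2:2]/[CH:6]=[CH:5]/c1ccc([N+](=O)[O-])cc1>>CO[C:9]([CH2:8][C@@H:5](c1ccc([N+](=O)[O-])cc1)[CH:6]=[CH2:2])=[O:7]`.

B: Which bonds change between the two sides?

A: C8-C5 forms and O7-C2 breaks. C9-O7 rises to a double bond, giving the ester group of the product. C2-C6 rises to a double bond, giving a vinyl group on C5. C8-C9 drops to a single bond, and C6-C5 drops to a single bond.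

B: What class of step is that?

A: As drawn, from left to right, this step is a Claisen-type [3,3]-sigmatropic rearrangement of an allyl vinyl or allyl aryl ether, sulfide or amine.

B: Where does the geometry come from?

A: The saddle point and the minima on both sides were optimised at B3LYP-D3(BJ)/def2-SVP in the gas phase, and every other level here is a single point on those geometries. At the saddle point the reacting atoms form a ring of six atoms, a chair.

B: How high is the barrier, and how far does its number differ from level to level?

A: To fix the terms, unless something else is named, an energy here is an electronic energy at B3LYP-D3(BJ)/def2-SVP in the gas phase and a barrier is counted from the reactant at its lowest located minimum.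

B: Take the differences one level at a time. What does B3LYP/def2-SVP do?

A: From B3LYP-D3(BJ)/def2-SVP to B3LYP/def2-SVP//B3LYP-D3(BJ)/def2-SVP the barrier, counted from the reactant at its lowest located minimum, rises by 4.6 kcal/mol; both barriers are in electronic energy in the gas phase.

B: And M06-2X/def2-TZVP?

A: From B3LYP-D3(BJ)/def2-SVP to M06-2X/def2-TZVP//B3LYP-D3(BJ)/def2-SVP the barrier, counted from the reactant at its lowest located minimum, rises by 6.9 kcal/mol; both barriers are in electronic energy in the gas phase.

B: And PBE0-D3(BJ)/def2-SVP?

A: From B3LYP-D3(BJ)/def2-SVP to PBE0-D3(BJ)/def2-SVP//B3LYP-D3(BJ)/def2-SVP the barrier, counted from the reactant at its lowest located minimum, rises by 3.4 kcal/mol; both barriers are in electronic energy in the gas phase.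

B: Now the barriers themselves.

A: On the geometries optimised at B3LYP-D3(BJ)/def2-SVP, the saddle point's and those of the minima on both sides, the barrier in electronic energy above the reactant at its lowest located minimum in the gas phase comes to 19.2 kcal/mol at B3LYP-D3(BJ)/def2-SVP, 23.8 kcal/mol at B3LYP/def2-SVP, 26.1 kcal/mol at M06-2X/def2-TZVP and 22.6 kcal/mol at PBE0-D3(BJ)/def2-SVP.

B: What about the product side? What is the reaction energy at each level?

A: For this rearrangement the calculation has a reaction energy of -30.9 kcal/mol between the reactant and the product, each at its lowest located minimum, in electronic energy at B3LYP-D3(BJ)/def2-SVP in the gas phase. Next stands a reaction energy of -27.0 kcal/mol between the reactant and the product, each at its lowest located minimum, in electronic energy at B3LYP/def2-SVP//B3LYP-D3(BJ)/def2-SVP in the gas phase.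

B: And the remaining two?

A: One is a reaction energy of -30.1 kcal/mol between the reactant and the product, each at its lowest located minimum, in electronic energy at M06-2X/def2-TZVP//B3LYP-D3(BJ)/def2-SVP in the gas phase. The other is a reaction energy of -32.3 kcal/mol between the reactant and the product, each at its lowest located minimum, in electronic energy at PBE0-D3(BJ)/def2-SVP//B3LYP-D3(BJ)/def2-SVP in the gas phase.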